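Begin at the reactant end of the path, before any bond has started to change. The reaction as drawn is `C[Si](C)(C)[CH:9]=[N+:4]=[N-:1].CC(=O)[C:7]#[CH:5]>>CC(=O)[C:7]1=[CH:5][N:1]=[N:4][C@@H:9]1[Si](C)(C)C`. As drawn, from left to right, this step is a 1,3-dipolar cycloaddition of a diazo compound to an alkyne.

What do you have in front of you at that end? Two separate molecules. The diazo compound is `C[Si](C)(C)[CH:9]=[N+:4]=[N-:1]`, and you can read its reacting part as a chain of three atoms: C9, N4, N1. C9 carries one hydrogen and a trimethylsilyl group, so a silicon atom with three methyl groups is bonded directly to a reacting carbon. N4 is drawn with a formal positive charge and N1 with a formal negative charge. The alkyne is `[CH:5]#[C:7]C(C)=O`, and its triple bond joins C7 to C5. C5 is the terminal carbon and carries one hydrogen. C7 carries an acetyl group, so the carbonyl carbon of a ketone is bonded directly to a reacting atom.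

Which bonds must change to reach the product, `CC(=O)[C:7]1=[CH:5][N:1]=[N:4][C@@H:9]1[Si](C)(C)C`? Two bonds form. C9-C7 forms between the silyl-bearing carbon and the acetyl-bearing carbon. N1-C5 forms between the outer nitrogen and the terminal alkyne carbon. No bond breaks as drawn. C9-N4 drops to a single bond, and C7-C5 drops to a double bond. N4-N1 is drawn as a double bond at both ends of the reaction.

What does the product look like? Read around its five-membered ring: C7, C5, N1, N4, C9, and back to C7. The formal charges of the diazo compound are gone. C9 is now a ring carbon that keeps its hydrogen and its trimethylsilyl group. C7 keeps its acetyl group, and C5 keeps its hydrogen. The two groups therefore stand on neighbouring ring atoms.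

Now walk up from the reactant end to the saddle point. There, the reacting atoms C9, C7, C5, N1 and N4 form a ring of five atoms. How far have C9-C7 and N1-C5 come at that point, and where does this step stand among its like?

Counted from the complex of the two partners, the energies are electronic, at B3LYP-D3(BJ)/def2-SVP in the gas phase; how far a bond has come is measured by the share made of its change in Wiberg bond order from end to end of the path. This step's barrier is 15.1 kcal/mol and its reaction energy -52.4 kcal/mol. The saddle point in numbers: C9-C7 2.33 Å (bond order 0.27) and N1-C5 2.11 Å (bond order 0.36). On the mean the two forming bonds have come 26% of their way at the saddle point; the 233 steps of its class computed alike show a median of 27%, eight of ten between 23% and 30%: this step lies inside that span. Halved at the median of their reaction energies, -44.0 kcal/mol, these steps show a median of 25% at the saddle points of the more downhill half and of 28% in the other half: in this class the bonds have come less far at the saddle points of the more downhill steps; this step is of the more downhill half. Its class beside two others computed alike, in the order of their median reaction energies; each gives that median and the median of how far the bonds have come at the saddle points: this step's own class, 233 steps: -44.0 kcal/mol, 27%; 657 steps of the kind a 1,3-dipolar cycloaddition of a diazo compound to an alkene: -23.3 kcal/mol, 34%; 49 steps of the kind a loss of carbon monoxide from a pyrrole-2,3-dione to an imidoylketene: +39.7 kcal/mol, 75%. On a next step of this step's class allow for 4 points to either side of the class's median: eight of ten or more of its steps lie within that; less far the more downhill that next step is. At the more reliable ωB97M-V/def2-TZVP the median reaction energy for the 1,3-dipolar cycloaddition of a diazo compound to an alkene would be about -31 kcal/mol in place of -23.3 kcal/mol. At ωB97M-V/def2-TZVP the median reaction energy for the loss of carbon monoxide from a pyrrole-2,3-dione to an imidoylketene would be about +31 kcal/mol in place of +39.7 kcal/mol.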